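What could the forecaster see, and what not? It had the drawing `CC[N:9]=[N+:2]=[N-:5].C[C:3]#[C:1]c1ccoc1>>CC[n:9]1[n:2][n:5][c:3](C)[c:1]1-c1ccoc1` and the bonds that change in it. It had no number from any calculation. The step drawn here, read from left to right, is a 1,3-dipolar cycloaddition of an azide to an alkyne. Partner A is `CC[N:9]=[N+:2]=[N-:5]`, which bears N2, N5 and N9, and partner B is `C[C:3]#[C:1]c1ccoc1`, which bears C1 and C3. Partner A carries an ethyl group on N9, and N5 is the open end of the chain N9, N2, N5. In partner B, C1 and C3 are the two carbons of the triple bond; C1 carries a furan ring and C3 a methyl group. Two bonds form, N9-C1 and N5-C3, and a five-membered ring closes.

What can be judged from that drawing alone? The forecaster reasoned that the barrier would come from the loss of alkyne pi bonding and from the bending of the two linear units. It judged that neither the methyl group nor the furan ring would narrow the frontier orbital gap much. The forecaster expected both ends of the internal alkyne to be encumbered. It concluded that the barrier would lie in the range of unactivated internal alkynes with alkyl azides. The ethyl group and the furan ring would come to sit on adjacent ring atoms, and the forecaster expected that to lengthen N9-C1 relative to N5-C3. It mistook N5 for the more nucleophilic end, which in an azide is the substituted nitrogen, here N9, and it reasoned that C3 would be the less encumbered carbon. It expected N5-C3 to be the shorter of the two for that reason. The forecaster concluded that the transition state would be central between reactants and product. It guessed one figure for the barrier and one for each forming bond.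

Now the calculation, and a plain question to begin with: how many stages does the path have? The path runs in one stage, through a transition state with a single imaginary frequency of 427i cm-1. How long are the forming bonds at that point? The optimised structure has N9-C1 measuring 2.23 Å at the transition state. The forecast of 2.32 Å for N9-C1 turned out 0.09 Å too long, which counts as a hit. For the second forming bond it has N5-C3 measuring 2.15 Å. The forecast of 2.20 Å for N5-C3 turned out 0.05 Å too long, which counts as a hit. What do these lengths stand against? The ring itself has N9-C1 measuring 1.37 Å at the product end of the path and N5-C3 measuring 1.36 Å.

A length is one measure, and the next thing to know is the bond order, where the charges are IAO charges and the bond orders are of Wiberg's kind, in the IAO basis, at B3LYP-D3(BJ)/def2-SVP. The structure shows an N9-C1 bond order of 0.26 at the transition state and an N5-C3 bond order of 0.31. How far does that go along the whole change? N9-C1 has made 21% of its change in bond order, and N5-C3 has made 23% of its change in bond order. N5-C3 and N9-C1 are about equally far along at the transition state, with a synchronicity of 0.97 at the transition state. The two forming bonds have made 22% of their change in bond order on average at the transition state. The blind forecast that the transition state would be central does not hold: the transition state is early.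

What remains of the bonds inside the partners? The structure keeps a C1-C3 bond order of 2.41 at the transition state, an N9-N2 bond order of 1.46 and an N2-N5 bond order of 2.11. Has any charge passed between the partners? The calculation assigns a net charge of 0.00 e on partner A at the transition state and a net charge of 0.00 e on partner B at the transition state.

That leaves the cost of reaching this structure, and a convention comes with it: unless something else is named, an energy here is an electronic energy at ωB97M-V/def2-TZVP on geometries from B3LYP-D3(BJ)/def2-SVP in the gas phase and a barrier is counted from the separated molecules. What does each partner pay? The electronic distortion energy of partner A at B3LYP-D3(BJ)/def2-SVP in the gas phase, 19.3 kcal/mol, is larger than that of partner B, 10.8 kcal/mol. Against that stands an electronic interaction energy of -15.0 kcal/mol between the two distorted partners at the transition state at B3LYP-D3(BJ)/def2-SVP in the gas phase. The 19.3 kcal/mol of electronic energy to distort partner A, the 10.8 kcal/mol of electronic energy to distort partner B and the electronic interaction energy of -15.0 kcal/mol between them add up to the barrier of 15.1 kcal/mol in electronic energy above the separated molecules at B3LYP-D3(BJ)/def2-SVP in the gas phase. Where does the path end? The calculation arrives at a -73.4 kcal/mol reaction energy at ωB97M-V/def2-TZVP//B3LYP-D3(BJ)/def2-SVP in the gas phase, in electronic energy, between the separate, relaxed molecules of the two sides. One quantity is still open, the height of the climb, and for it the calculation has a 20.4 kcal/mol barrier at ωB97M-V/def2-TZVP//B3LYP-D3(BJ)/def2-SVP in the gas phase, in electronic energy, above the separated molecules. The blind forecast of 24.5 kcal/mol for the barrier in electronic energy above the separated molecules at ωB97M-V/def2-TZVP//B3LYP-D3(BJ)/def2-SVP in the gas phase turned out 4.1 kcal/mol too high.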